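Question: how high are the barriers on the four cycloaddition paths between `CO[C:6]1=[CH:7][CH:9]=[CH:8]C1` and `CCC[CH:5]=[O:1]`, and what goes with them?

As drawn, C6 carries the methoxy group and is double-bonded to C7. C8 is the other end of the diene, it bears a hydrogen, and the ring methylene links it back to C6. C5 carries the propyl chain and a hydrogen and is double-bonded to O1.

Two bonds form on every path, and the fork lies in which two. On the ortho paths C6-C5 and C8-O1 form, as in `CO[C:6]1=[CH:7][CH:9]=[CH:8]C1.CCC[CH:5]=[O:1]>>CCC[C@H:5]1[C@@:6]2(OC)C[C@H:8]([CH:9]=[CH:7]2)[O:1]1`. On the meta paths C8-C5 and C6-O1 form, as in `CO[C:6]1=[CH:7][CH:9]=[CH:8]C1.CCC[CH:5]=[O:1]>>CCC[C@H:5]1[C@@H:8]2C[C@@:6](OC)([CH:7]=[CH:9]2)[O:1]1`. Each of these two pairings comes as an endo and an exo path, named by the propyl chain. The exo ortho path leads to `CCC[C@@H:5]1[O:1][C@H:8]2[CH:9]=[CH:7][C@:6]1(OC)C2`, the endo ortho path to `CCC[C@@H:5]1[O:1][C@@H:8]2[CH:9]=[CH:7][C@@:6]1(OC)C2`, the endo meta path to `CCC[C@@H:5]1[O:1][C@:6]2(OC)[CH:7]=[CH:9][C@H:8]1C2` and the exo meta path to `CCC[C@H:5]1[O:1][C@:6]2(OC)[CH:7]=[CH:9][C@H:8]1C2`. On all four the reacting atoms form a ring of six atoms at the transition state. In the drawn products C5-O1 drops to a single bond, C7-C9 rises to a double bond, and C6-C7 and C9-C8 drop to single bonds.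

From the structures the forecaster reasoned that the methoxy group would push electron density through the diene. It reasoned that C8 would become the nucleophilic end and that C6 would be best able to carry a partial positive charge. The forecaster thought that C5 would be electron poor and that O1 would be electron rich. C8 to C5 with O1 to C6 should then be the matched pairing of the meta paths. The ortho paths should be mismatched in polarity, and they should have the higher barriers. The forecaster reasoned that a plain propyl chain would offer nothing electronically in the endo arrangement. It expected exo to lie slightly below endo within each pair, and it expected the split between ortho and meta to be the larger effect. The forecaster expected that the barriers would rise in the order exo meta, endo meta, exo ortho, endo ortho.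

Unless something else is named, barriers are counted from the separated molecules and given in electronic energy, in the gas phase, at ωB97M-V/def2-TZVP//B3LYP-D3(BJ)/def2-SVP. The blind forecast that the barriers would rise in the order the exo meta path, the endo meta path, the exo ortho path and the endo ortho path does not hold: in rising order of the barrier in electronic energy above the separated molecules at ωB97M-V/def2-TZVP//B3LYP-D3(BJ)/def2-SVP in the gas phase: the endo meta path, 15.2 kcal/mol; the exo meta path, 16.7 kcal/mol; the endo ortho path, 24.7 kcal/mol, and the exo ortho path, 25.7 kcal/mol, about the same.

Next come the transition states, path by path. The bond orders are of Wiberg's kind, in the IAO basis, at B3LYP-D3(BJ)/def2-SVP. The exo ortho saddle point shows 2.00 Å for C6-C5 and 1.99 Å for C8-O1 at the transition state of the exo ortho path. There C6-C5 has made 52% of its change in bond order, and C8-O1 has made 43% of its change in bond order. The endo ortho saddle point has 1.98 Å for C6-C5 and 2.04 Å for C8-O1 at the transition state of the endo ortho path. Here C6-C5 has made 52% of its change in bond order, and C8-O1 has made 40% of its change in bond order.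

The endo meta saddle point has 1.93 Å for C8-C5 and 2.18 Å for C6-O1 at the transition state of the endo meta path. Here C8-C5 has made 55% of its change in bond order, and C6-O1 has made 26% of its change in bond order. At the transition state of the endo meta path, C8-C5 is further along than C6-O1. The exo meta saddle point shows 1.92 Å for C8-C5 and 2.20 Å for C6-O1 at the transition state of the exo meta path. There C8-C5 has made 56% of its change in bond order, and C6-O1 has made 25% of its change in bond order. C8-C5 is further along than C6-O1 at the transition state of the exo meta path. As for the position along the path, the transition state is central in all four paths.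

Now the verdict on the meta pair: the endo meta path is favoured over the exo meta path, of the paths computed. The barrier in electronic energy above the separated molecules at ωB97M-V/def2-TZVP//B3LYP-D3(BJ)/def2-SVP in the gas phase of the endo meta path lies 1.5 kcal/mol below that of the exo meta path. Set against the ortho paths, the barrier in electronic energy above the separated molecules at ωB97M-V/def2-TZVP//B3LYP-D3(BJ)/def2-SVP in the gas phase of the endo meta path lies 9.5 kcal/mol below that of the endo ortho path. The four paths side by side show a range of 10.5 kcal/mol between the lowest and the highest value of the barrier in electronic energy above the separated molecules at ωB97M-V/def2-TZVP//B3LYP-D3(BJ)/def2-SVP in the gas phase in the series.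

For comparison, the exo ortho path has a 22.3 kcal/mol barrier in electronic energy above the separated molecules at B3LYP-D3(BJ)/def2-SVP in the gas phase on the exo ortho path. The endo ortho path shows a 21.5 kcal/mol barrier in electronic energy above the separated molecules at B3LYP-D3(BJ)/def2-SVP in the gas phase on the endo ortho path. The endo meta path comes to a 12.5 kcal/mol barrier in electronic energy above the separated molecules at B3LYP-D3(BJ)/def2-SVP in the gas phase on the endo meta path. The exo meta path has a 13.1 kcal/mol barrier in electronic energy above the separated molecules at B3LYP-D3(BJ)/def2-SVP in the gas phase on the exo meta path.

Now the reaction energies. In rising order of the reaction energy in electronic energy between the separate, relaxed molecules of the two sides at ωB97M-V/def2-TZVP//B3LYP-D3(BJ)/def2-SVP in the gas phase: the exo meta path, -13.3 kcal/mol, and the endo meta path, -12.7 kcal/mol, about the same; the endo ortho path, -7.8 kcal/mol, and the exo ortho path, -7.5 kcal/mol, about the same.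

Does the reaction energy go along with the barrier here?

Among the four paths, in every pair that differs in both, the lower barrier in electronic energy above the separated molecules at ωB97M-V/def2-TZVP//B3LYP-D3(BJ)/def2-SVP in the gas phase goes with the lower reaction energy between the separate, relaxed molecules of the two sides; in one further pair the barrier differs though the reaction energy does not.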